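Two bonds have to be made in `COC(=O)[N:1]=[N+:6]=[N-:5].COC(=O)C[C:4]#[CH:9]>>COC(=O)C[c:4]1[n:1](C(=O)OC)[n:6][n:5][cH:9]1`: N1-C4 and N5-C9. No bond has to be broken outright. N1 is the azide nitrogen that carries the methoxycarbonyl group, and N5 is the terminal nitrogen of the chain N1, N6, N5. C9 is the alkyne carbon that bears hydrogen, and C4 is the alkyne carbon that bears the methylene group with its methyl ester. The two new bonds link the ends of the azide chain to the two alkyne carbons, which closes a five-membered ring of N1, N6, N5, C9 and C4. N6-N5 and C4-C9 both stay as bonds of that ring. The step drawn here, read from left to right, is a 1,3-dipolar cycloaddition of an azide to an alkyne. The saddle point of this step and the minima on both sides were optimised at B3LYP-D3(BJ)/def2-SVP; every other level here is a single point on those geometries. How high is the barrier at the geometry's own level? What does each of the other levels give for the same saddle point, and how far does each number lie from the first one?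

For the energies that come now, unless the sentence names something else, read every energy as electronic energy at B3LYP-D3(BJ)/def2-SVP in the gas phase and every barrier as measured from the separated molecules. The step has a 10.2 kcal/mol barrier above the separated molecules, in electronic energy at B3LYP-D3(BJ)/def2-SVP in the gas phase. It also carries a -71.0 kcal/mol reaction energy between the separate, relaxed molecules of the two sides, in electronic energy at B3LYP-D3(BJ)/def2-SVP in the gas phase.

The first single point keeps the functional and basis set of the geometry and leaves out the dispersion term. On those geometries the step has a 17.8 kcal/mol barrier above the separated molecules, in electronic energy at B3LYP/def2-SVP//B3LYP-D3(BJ)/def2-SVP in the gas phase. Its energy balance is a -63.8 kcal/mol reaction energy between the separate, relaxed molecules of the two sides, in electronic energy at B3LYP/def2-SVP//B3LYP-D3(BJ)/def2-SVP in the gas phase. At B3LYP-D3(BJ)/def2-SVP, in electronic energy, the D3(BJ) dispersion term lowers the barrier, counted from the separated molecules, by 7.6 kcal/mol.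

The next single point keeps the functional and the dispersion term and exchanges the basis set, which gives B3LYP-D3(BJ)/6-31G(d). Here the step has an 8.8 kcal/mol barrier above the separated molecules, in electronic energy at B3LYP-D3(BJ)/6-31G(d)//B3LYP-D3(BJ)/def2-SVP in the gas phase. Its energy balance is a -72.8 kcal/mol reaction energy between the separate, relaxed molecules of the two sides, in electronic energy at B3LYP-D3(BJ)/6-31G(d)//B3LYP-D3(BJ)/def2-SVP in the gas phase. In electronic energy in the gas phase, the change from B3LYP-D3(BJ)/def2-SVP to B3LYP-D3(BJ)/6-31G(d)//B3LYP-D3(BJ)/def2-SVP lowers the barrier, counted from the separated molecules, by 1.4 kcal/mol.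

The remaining single point keeps the basis set and the dispersion term and exchanges the functional, which gives PBE0-D3(BJ)/def2-SVP. The same saddle point now carries a 10.8 kcal/mol barrier above the separated molecules, in electronic energy at PBE0-D3(BJ)/def2-SVP//B3LYP-D3(BJ)/def2-SVP in the gas phase. The energy balance of the step is a -79.5 kcal/mol reaction energy between the separate, relaxed molecules of the two sides, in electronic energy at PBE0-D3(BJ)/def2-SVP//B3LYP-D3(BJ)/def2-SVP in the gas phase. In electronic energy in the gas phase, the change from B3LYP-D3(BJ)/def2-SVP to PBE0-D3(BJ)/def2-SVP//B3LYP-D3(BJ)/def2-SVP moves the barrier, counted from the separated molecules, by 0.6 kcal/mol: the two values count as about the same.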